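Take the reactant end of the path, where no bond has started to change, and the step as drawn reads `FC(F)(F)c1cccc([C:4]#[N+:2][O-:6])c1.COC(=O)[C:9]#[C:8]C(F)(F)F>>COC(=O)[c:9]1[c:4](-c2cccc(C(F)(F)F)c2)[n:2][o:6][c:8]1C(F)(F)F`. As drawn, from left to right, this step is a 1,3-dipolar cycloaddition of a nitrile oxide to an alkyne.

The left-hand molecule, `FC(F)(F)c1cccc([C:4]#[N+:2][O-:6])c1`, holds its reacting atoms in a linear-drawn chain of three: C4 is joined to N2 by a triple bond and N2 to O6 by a single bond, with a formal positive charge on N2 and a formal negative charge on O6. C4 bears a benzene ring, and that ring carries a trifluoromethyl group meta to C4. N2 and O6 bear no substituent of their own. The other molecule, `COC(=O)[C:9]#[C:8]C(F)(F)F`, has C9 and C8 joined by a triple bond, and neither of these two atoms carries a hydrogen. C9 bears an ester group, attached through its carbonyl carbon, and the ester ends in a methyl group on oxygen. C8 bears a trifluoromethyl group.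

The product, `COC(=O)[c:9]1[c:4](-c2cccc(C(F)(F)F)c2)[n:2][o:6][c:8]1C(F)(F)F`, contains a new five-membered ring. Going round that ring from O6, one meets N2, C4, C9 and C8, and C8 is bonded back to O6. Two bonds form: C4-C9 is a new bond between the carbon of the three-atom chain and the ester-bearing carbon of the alkyne, and O6-C8 is a new bond between the oxygen and the carbon that bears the trifluoromethyl group. No bond breaks as drawn. C4-N2 drops to a double bond of the ring, and C9-C8 drops to a double bond of the ring. N2-O6 is drawn as a single bond at both ends of the step. All three substituents stay where they were: in the product the benzene ring stands on C4, with the ester group on the neighbouring C9 and the trifluoromethyl group on C8, which is bonded to the ring oxygen. At the saddle point the reacting atoms form a ring of five atoms.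

A bond's progress is the share made of its change in Wiberg bond order from end to end of the path; the energies, electronic, in the gas phase, at B3LYP-D3(BJ)/def2-SVP, count from the complex of the two partners. The step has a barrier of 13.4 kcal/mol and a reaction energy of -74.2 kcal/mol. At the saddle point C4-C9 measures 2.27 Å (bond order 0.23) and O6-C8 measures 2.14 Å (bond order 0.26). On the mean the two forming bonds have come 20% of their way at the saddle point; the 118 steps of its class computed alike show a median of 18%, eight of ten between 16% and 20%: this step lies at the upper edge of that span, within a point of its end. Halved at the median of their reaction energies, -76.2 kcal/mol, these steps show a median of 17% at the saddle points of the more downhill half and of 19% in the other half: in this class the bonds have come less far at the saddle points of the more downhill steps; this step is of the less downhill half. Taken class by class, 87 classes computed alike: the classes' saddle points lie at a median of 27% in the third with the most downhill median reaction energies (-107.9 kcal/mol to -31.5 kcal/mol), 39% in the middle third, 51% in the third at the uphill end (-9.5 kcal/mol to +39.7 kcal/mol); this step's class, at -76.2 kcal/mol, belongs to the first third; for related steps textbooks know this direction, the more downhill the earlier the saddle point, as the Hammond postulate. In this step's class the bonds have come within 2 points of the class's median in eight of ten or more of the steps: so much to allow for on a next step of the class; less far the more downhill that next step is.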